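The hydrogen member: `C[N:6]([CH:7]=[O:5])[Si:2](C)(C)C>>C/[N:6]=[CH:7]/[O:5][Si:2](C)(C)C`

The propyl member: `CCC[C:7](=[O:5])[N:6](C)[Si:2](C)(C)C>>CCC/[C:7]([O:5][Si:2](C)(C)C)=[N:6]\C`

As drawn, from left to right, either reaction is a 1,3-shift of a silyl group from nitrogen to oxygen.

Same in both: N6 carries a methyl group, a trimethylsilyl group through Si2, and the carbonyl carbon C7, which is double-bonded to O5. Each reactant is an amide with silicon on its nitrogen: the hydrogen member starts from a formamide, the propyl member from a butanamide. The same bonds change in both. Si2-O5 forms and Si2-N6 breaks, and the three methyl groups on silicon stay untouched. In the same step N6-C7 rises to a double bond and C7-O5 drops to a single bond. The one thing changed is the group on C7: a hydrogen atom in the hydrogen member, an unbranched propyl chain in the propyl member. That group sits directly on C7, the atom between O5 and N6. C7 has no bond to silicon on either side, and it is next to O5 and N6, the atoms that gain and lose that bond. The products are silyl imidates: O5 links C7 to the trimethylsilyl group, and N6, still carrying its methyl group, is an imine nitrogen double-bonded to C7.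

A gap is called only where it is larger than 1.0 kcal/mol; both members' barriers are counted from the reactant at its lowest located minimum; electronic energy and the level B3LYP-D3(BJ)/def2-SVP apply to every barrier here; the energies in both media rest on the geometries optimised in the gas phase.

In the gas phase the barrier is 21.4 kcal/mol for the hydrogen member and 17.8 kcal/mol for the propyl member; the gap is 3.6 kcal/mol, and the lower barrier is the propyl member's.

The hydrogen member comes to a barrier of 22.0 kcal/mol in a conductor-like polarizable continuum model of toluene, the propyl member to one of 18.2 kcal/mol, a gap of 3.8 kcal/mol with the propyl member as the lower.

Between the gas phase and the conductor-like model of toluene the two barriers move by +0.6 kcal/mol (the hydrogen member) and +0.4 kcal/mol (the propyl member); with its sign, as the propyl member's barrier less the hydrogen member's, the gap reads -3.6 kcal/mol and then -3.8 kcal/mol: a move of 0.2 kcal/mol.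

Over 244 counted pairs, made of 171 reactions of this class, a single barrier moves by a median of 0.4 kcal/mol, the gap of a pair by a median of 0.1 kcal/mol, signs left aside; eight of ten gaps stay within 0.3 kcal/mol; counted over the 162 pairs whose gap is called in the gas phase: the same order in the conductor-like model of toluene in 155, the other order in none, too close to call in 7; this pair is among those counted.

When a further pair of the class is taken up, take the gap in the gas phase as the estimate of the gap in the conductor-like model of toluene, usually to within 0.3 kcal/mol; against a gap's 0.1 kcal/mol, a barrier's own median move is 0.4 kcal/mol: twice as much or more; these numbers are on the change of medium alone, not on how true the continuum model is.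

For this pair the gap's move is 0.2 kcal/mol: within the 0.3 kcal/mol that covers eight cases of ten; the propyl member has the lower barrier in the gas phase and in the conductor-like model of toluene alike: the order holds.

How often such an estimate holds was counted on some computed cases of the class; for further cases it may hold less often.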